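How high is the barrier of the step `COC(=O)[N:6]=[N+:9]=[N-:8].COC(OC)[C:3]#[C:7]C>>COC(=O)[n:6]1[n:9][n:8][c:3](C(OC)OC)[c:7]1C`, and how far does its value differ from one level of theory to the next?

The ring of atoms in which the bonds change holds five atoms at the saddle point: N6, N9 and N8 from one molecule, C3 and C7 from the other. The step drawn here, read from left to right, is a 1,3-dipolar cycloaddition of an azide to an alkyne. In the drawn azide, N6 carries the methoxycarbonyl group, N9 bears the formal positive charge and N8 the formal negative one. In the drawn alkyne, C3 carries a carbon with two methoxy groups and C7 carries a methyl group. Two bonds form: N6-C7 and N8-C3. The drawn product holds a five-membered ring of three nitrogens and two carbons, and N6-N9, N9-N8 and C7-C3 stand in that ring as ring bonds.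

The saddle point and the minima on both sides were optimised at B3LYP-D3(BJ)/def2-SVP. Every other level here is a single point on those geometries. Three questions are open. How high does the saddle point lie above the two reactants? What is the reaction energy? What does each further level give for these two quantities?

What follows is electronic energy at B3LYP-D3(BJ)/def2-SVP in the gas phase, with each barrier counted from the separated molecules, wherever nothing else is named. The calculation finds a barrier of 13.4 kcal/mol above the separated molecules, in electronic energy at B3LYP-D3(BJ)/def2-SVP in the gas phase. Between reactants and product stands a reaction energy that comes to -69.4 kcal/mol between the separate, relaxed molecules of the two sides, in electronic energy at B3LYP-D3(BJ)/def2-SVP in the gas phase.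

The first single point gives the saddle point a barrier of 17.9 kcal/mol above the separated molecules, in electronic energy at M06-2X/6-31G(d)//B3LYP-D3(BJ)/def2-SVP in the gas phase. The two sides of the step are separated by a reaction energy that comes to -73.3 kcal/mol between the separate, relaxed molecules of the two sides, in electronic energy at M06-2X/6-31G(d)//B3LYP-D3(BJ)/def2-SVP in the gas phase. As for the shift, from B3LYP-D3(BJ)/def2-SVP to M06-2X/6-31G(d)//B3LYP-D3(BJ)/def2-SVP the barrier, counted from the separated molecules, rises by 4.5 kcal/mol; both barriers are in electronic energy in the gas phase.

What happens when the name of the functional stays and the basis set changes? For the saddle point the next single point yields a barrier of 23.0 kcal/mol above the separated molecules, in electronic energy at M06-2X/def2-TZVP//B3LYP-D3(BJ)/def2-SVP in the gas phase. For the two sides it yields a reaction energy that comes to -64.2 kcal/mol between the separate, relaxed molecules of the two sides, in electronic energy at M06-2X/def2-TZVP//B3LYP-D3(BJ)/def2-SVP in the gas phase. From B3LYP-D3(BJ)/def2-SVP to M06-2X/def2-TZVP//B3LYP-D3(BJ)/def2-SVP the barrier, counted from the separated molecules, rises by 9.6 kcal/mol; both barriers are in electronic energy in the gas phase.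

Two other functionals remain, each with that basis set. What do they give for this one saddle point? The first of them gives the computed step a barrier of 22.3 kcal/mol above the separated molecules, in electronic energy at ωB97X-D/def2-TZVP//B3LYP-D3(BJ)/def2-SVP in the gas phase. Its two sides are separated by a reaction energy that comes to -66.6 kcal/mol between the separate, relaxed molecules of the two sides, in electronic energy at ωB97X-D/def2-TZVP//B3LYP-D3(BJ)/def2-SVP in the gas phase. In terms of the shift, from B3LYP-D3(BJ)/def2-SVP to ωB97X-D/def2-TZVP//B3LYP-D3(BJ)/def2-SVP the barrier, counted from the separated molecules, rises by 8.9 kcal/mol; both barriers are in electronic energy in the gas phase.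

With the remaining functional, the saddle point has a barrier of 17.3 kcal/mol above the separated molecules, in electronic energy at PBE0-D3(BJ)/def2-TZVP//B3LYP-D3(BJ)/def2-SVP in the gas phase. Reactants and product stand apart by a reaction energy that comes to -70.5 kcal/mol between the separate, relaxed molecules of the two sides, in electronic energy at PBE0-D3(BJ)/def2-TZVP//B3LYP-D3(BJ)/def2-SVP in the gas phase. For this final pair of levels, from B3LYP-D3(BJ)/def2-SVP to PBE0-D3(BJ)/def2-TZVP//B3LYP-D3(BJ)/def2-SVP the barrier, counted from the separated molecules, rises by 3.9 kcal/mol; both barriers are in electronic energy in the gas phase.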